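The 3-fluorophenyl member: `Fc1cccc([C@@H:5]2[CH:3]=[CH:7][CH2:6]2)c1>>Fc1cccc(/[CH:5]=[CH:3]/[CH:7]=[CH2:6])c1`. The benzyl member: `c1ccc(C[C@H:5]2[CH:3]=[CH:7][CH2:6]2)cc1>>c1ccc(C/[CH:5]=[CH:3]/[CH:7]=[CH2:6])cc1`.

The pair shown is made of two reactions of a single class: each time, from left to right as drawn, an electrocyclic ring opening of a cyclobutene.

Both reactions work on the same four carbons: C5, C3, C7 and C6. On the left-hand side of each, these four atoms make up a four-membered ring, with a double bond between C3 and C7, a methylene at C6, and one hydrogen and one substituent on C5. On the right-hand side of each, the ring is gone and the four carbons form an open chain, a diene with C6 as its methylene end and C5 as the end that bears the substituent. The C5-C6 bond breaks. C5-C3 rises to a double bond, C7-C6 rises to a double bond, and C3-C7 drops to a single bond. The one group that is changed is the substituent on C5, an atom whose bonds change, and it sits on C5 on both sides of the arrow. In the 3-fluorophenyl member, a carbon of a benzene ring is bonded straight to C5, and the fluorine stands on that ring, meta to this carbon. In the benzyl member, a methylene is bonded to C5 and carries a plain phenyl ring, so that ring sits next to C5, one atom off.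

What is compared throughout is the electronic reaction energy in the gas phase; reaction energies are ranked with their signs, the more negative being the lower, and not ranked at 1.0 kcal/mol or less apart; the same structures, those optimised at B3LYP-D3(BJ)/def2-SVP, are used at both levels; right-hand side less left-hand side, taken between the reactant and the product, each at its lowest located minimum: that is either member's reaction energy.

For the reaction energy at M06-2X/def2-TZVP the calculation returns -13.8 kcal/mol for the 3-fluorophenyl member and -11.2 kcal/mol for the benzyl member; the two differ by 2.6 kcal/mol, with the 3-fluorophenyl member the lower.

The 3-fluorophenyl member's reaction energy at ωB97M-V/def2-TZVP amounts to -11.6 kcal/mol, the benzyl member's to -9.8 kcal/mol, so that the 3-fluorophenyl member lies 1.8 kcal/mol lower.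

The difference, the benzyl member's reaction energy less the 3-fluorophenyl member's, is what a formal exchange would cost or give: the benzyl member's reaction forwards together with the 3-fluorophenyl member's backwards.

As the level changes, the 3-fluorophenyl member's reaction energy shifts by +2.2 kcal/mol, the benzyl member's by +1.4 kcal/mol: the difference goes from +2.6 kcal/mol to +1.8 kcal/mol, a change of 0.8 kcal/mol.

For 177 counted pairs from 120 reactions of the class, the median shift of a reaction energy is 1.4 kcal/mol in size, the median change of a difference 0.2 kcal/mol; eight in ten differences change by 0.6 kcal/mol or less; 107 pairs can be ranked at M06-2X/def2-TZVP, and at ωB97M-V/def2-TZVP the ranking is unchanged in 95, reversed in none and lost, as too close, in 12; the pairs counted for the class include this pair.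

Given a further pair from this class, take the difference as it stands at M06-2X/def2-TZVP and use that value at ωB97M-V/def2-TZVP: eight pairs out of ten stay within 0.6 kcal/mol; in 95 of the 107 ranked pairs the lower member stays the same; for a single reaction energy the median shift is 1.4 kcal/mol: at least twice a difference's 0.2 kcal/mol; the 0.6 kcal/mol reflects how the differences scatter, not how accurate either level is.

For this pair the rule is off by 0.8 kcal/mol, a miss outside the 0.6 kcal/mol that covers eight pairs in ten; and the 3-fluorophenyl member keeps the lower reaction energy from M06-2X/def2-TZVP to ωB97M-V/def2-TZVP.

How often such an estimate holds was counted on some computed cases of the class; for further cases it may hold less often.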